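The forecaster thought first of a formyl carbon handed from one end of a three-carbon unit to the other. What do the drawn structures say on their own? In the reactant `C/[CH:6]=[C:1](\O)[CH:4](C)[CH:9]=O` the aldehyde carbon C9 is bonded to C4, and C6 and C1 share a double bond. In the product `C[CH:6]([CH:9]=O)/[C:1](O)=[CH:4]\C` C9 is bonded to C6, and the double bond stands between C1 and C4. So C6-C9 forms and C9-C4 breaks. C6-C1 drops to a single bond, and C1-C4 rises to a double bond. The reacting atoms C6, C1, C4 and C9 make a ring of four.

What would have to be known to guess the barrier? The forecaster reasoned that a shifting carbon could not hold good overlap with both termini at once. It expected the step to be costly on that ground. The forecaster thought that the carbonyl group on C9 could take up some density at the saddle point, and it thought that the hydroxyl group on C1 would support the allylic unit. These helps were expected to take something off the cost but not to remove it.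

What would have to be known to place the saddle point? The forecaster judged the two sides to be almost mirror images, and it expected a reaction energy close to nothing. With such ends the transition state should be central, and the two partial bonds should be of equal length. The forecaster held that partial bonds to a bridging carbon would be stretched well beyond an ordinary single bond.

Now the geometry. The calculation gives lengths of 1.98 Å for C6-C9 and 1.98 Å for C9-C4 at the transition state. How much bonding do these distances hold? For that question, bond orders are Wiberg bond orders in the IAO basis and charges are IAO charges, at B3LYP-D3(BJ)/def2-SVP on the data set's geometries. The calculation gives a C6-C9 bond order of 0.48 at the transition state and a C9-C4 bond order of 0.48. On how far each has come: C6-C9 has made 49% of its change in bond order, and C9-C4 has made 51% of its change in bond order. The allylic unit shows a C1-C4 bond order of 1.20 and a C6-C1 bond order of 1.23. Where does the charge stand? The calculation puts 0.23 e on C9, -0.24 e on C4 and -0.21 e on C6.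

How high is the saddle point? For the energies, the level is B3LYP-D3/TZVP in the gas phase and the energies are given in electronic energy, unless something else is named; a barrier is counted from the reactant as the data set optimised it on its own. The energies are the RGD1 data set's own, at B3LYP-D3/TZVP; the set assigned the saddle point to this reaction with a trained classifier and reports no path followed from it at a DFT level; bond orders and charges are ours, at B3LYP-D3(BJ)/def2-SVP on the data set's geometries. The calculation gives a barrier of 51.4 kcal/mol in electronic energy at B3LYP-D3/TZVP in the gas phase (above the reactant as the data set optimised it on its own). For the back reaction it gives a reverse barrier of 50.1 kcal/mol in electronic energy at B3LYP-D3/TZVP in the gas phase (above the product as the data set optimised it on its own). Between the two sides it gives a reaction energy of 1.2 kcal/mol in electronic energy at B3LYP-D3/TZVP in the gas phase (between the molecules of the two sides, each as the data set optimised it on its own).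

What became of each guess? On the height: the blind forecast of 42.0 kcal/mol for the barrier in electronic energy at B3LYP-D3/TZVP in the gas phase (above the reactant as the data set optimised it on its own) came out 9.4 kcal/mol too low. On the place of the saddle point: the blind forecast that the transition state would be central holds: the transition state is central. On the forming bond: the blind forecast of 2.15 Å for C6-C9 at the transition state came out 0.17 Å too long. On the breaking bond: the forecast of 2.15 Å for C9-C4 came out 0.17 Å too long.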